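Start with the bonds, in `O=C(C(F)(F)F)/[CH:9]=[CH:8]/[CH2:5][N:1]=[N+:6]=[N-:4]>>O=C(C(F)(F)F)[C@@H:9]([N:4]=[N+:6]=[N-:1])[CH:8]=[CH2:5]`: N4-C9 has to form and N1-C5 has to break. As drawn, from left to right, this step is a [3,3]-sigmatropic shift of an allylic azide (Winstein rearrangement). The three nitrogens stay joined in a row on both sides of the arrow: N1 sits on C5 in the reactant, and N4 sits on C9 in the product. C5-C8 rises to a double bond and C8-C9 drops to a single bond. C9 also carries the carbonyl group with its trifluoromethyl group. C5 starts as a methylene carbon bearing the azide and ends as the terminal carbon of the alkene.

Open points to settle. Is there an intermediate between the two ends, or a single saddle point? How long are the two reacting bonds at that saddle point, and does one of them get ahead of the other? What happens to the charge on the two azide ends? How high is the barrier, and where does the step end?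

Path: The path runs in one stage. In the transition state, the carbonyl group on C9 is s-cis to the reacting C8-C9 double bond. The optimised structure has lengths of 2.07 Å for N4-C9 and 2.20 Å for N1-C5 at the transition state. For scale, there is an N1-C5 distance of 1.47 Å at the reactant end of the path and an N4-C9 distance of 1.49 Å at the product end of the path.

Now the progress of each bond. By bond order is meant the Wiberg bond order in the IAO basis, by charge the IAO charge, at B3LYP-D3(BJ)/def2-SVP. The two reacting bonds stand at a bond order of 0.38 for N4-C9 at the transition state and a bond order of 0.30 for N1-C5. N4-C9 has made 41% of its change in bond order, while N1-C5 has made 69% of its change in bond order. Along the path N4-C9 lags behind N1-C5. The two forming and breaking bonds have made 55% of their change in bond order on average at the transition state, and this is a central transition state.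

The remaining framework at the same point: the carbon chain has a bond order of 1.54 for C5-C8 at the transition state and a bond order of 1.37 for C8-C9, and the azide chain has a bond order of 1.85 for N4-N6 and a bond order of 1.96 for N6-N1.

Charges on the azide ends: the reactant has N4 with a charge of -0.17 e at the reactant end of the path and N1 with a charge of -0.30 e, and the saddle point has N4 with a charge of -0.29 e at the transition state and N1 with a charge of -0.25 e.

Now the energy. The level is ωB97M-V/def2-TZVP//B3LYP-D3(BJ)/def2-SVP in the gas phase and the energies are given in enthalpy, unless something else is named; a barrier is counted from the minimum at the reactant end of the path. The climb comes out as a barrier of 28.9 kcal/mol in enthalpy above the minimum at the reactant end of the path at ωB97M-V/def2-TZVP//B3LYP-D3(BJ)/def2-SVP in the gas phase. The step closes with a reaction energy of 5.9 kcal/mol in enthalpy between the minima at the two ends of the path at ωB97M-V/def2-TZVP//B3LYP-D3(BJ)/def2-SVP in the gas phase.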